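The bonds to be made and broken carry atom labels in the reaction as drawn: `Oc1ccc(cc1)C(=O)O[C@]1(C)C[C@@H]([C@H]2[C@:7]([CH:3](C)C)(CC[C@]2(C)C=C1)[O:1][C:2](=[O:6])C)O>>C[C:2]([OH:6])=[O:1].O([C@@]1(C)C=C[C@]2(C)[C@H]([C:7](CC2)=[C:3](C)C)[C@@H](O)C1)C(c1ccc(cc1)O)=O`. O6-H3 forms, while O1-C7 and C3-H3 break. C2-O6 drops to a single bond, C2-O1 becomes a double bond, and C7-C3 becomes a double bond. This is a loss of acetic acid from an acetate.

What sits on these atoms? C7 is a ring carbon that bears O1 and C3 and carries no hydrogen. C3 bears two methyl groups and H3. C2 bears a methyl group, O1 and O6, and O6 is the carbonyl oxygen of the reactant. The ring carbon next to C7 is a ring-fusion carbon, and its neighbour bears a hydroxyl group; a hydroxybenzoate ester stands elsewhere on the ring system, with no labelled atom in it. H3 is bonded to C3 in the reactant and to O6 in the product.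

How long are O1-C7 and C3-H3 in the reactant, and what lengths do these two bonds and O6-H3 have at the transition state? Is O1-C7 stretched to the same degree as C3-H3? In the reactant the calculation gives O1-C7 at 1.48 Å at the reactant end of the path and C3-H3 at 1.09 Å at the reactant end. The saddle point shows lengths of 1.54 Å for O6-H3 and 2.53 Å for O1-C7 and 1.20 Å for C3-H3. The acetic acid product has O6-H3 of length 0.99 Å at the product end of the path.

The bond orders are of Wiberg's kind, computed with GFN2-xTB. How much of each bond is present in that same structure? For the bonds that break and form, the computed structure shows O1-C7 with a bond order of 0.07 at the saddle point, C3-H3 with a bond order of 0.58 and O6-H3 with a bond order of 0.21. Around C2 one finds C2-O6 with a bond order of 1.36 and C2-O1 with a bond order of 1.56. The carbon-carbon bond at C7 appears as C7-C3 with a bond order of 1.32.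

What does this structure cost, and where does the step finish? The zero is the minimum at the start of the path, in gas-phase free energy (low modes treated after Grimme, 1 atm and 298 K). The origin of energies and coordinates is OrbMol v2 (a neural network potential). The potential stands in for ωB97M-V/def2-TZVPD. A small network taught on related steps at the potential's target DFT level corrected the electronic energies. The reactant faces a barrier of 37.4 kcal/mol. For the whole step the computation returns an energy of reaction of 3.6 kcal/mol from one end of the path to the other, the products lying together as one complex. The barrier rests on a single starting conformer. A hydrogen bond that is not drawn joins the former H3 to a hydroxyl oxygen at the end. Not drawn is a hydrogen bond at the start and at the saddle point, from a hydroxyl hydrogen to O6. The thermal terms stem from the uncorrected potential.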